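In `[O:9]=[CH2:5].C=C=[CH:2][OH:3]>>[OH:9][CH3:5].C=C=[C:2]=[O:3]`, C2 bears H2 and the hydroxyl group O3-H3, and its third neighbour is the central carbon of an allene unit, while C5 bears two hydrogens and a double bond to O9. In this step, as in every member of its class, a carbon-hydrogen bond forms, a hydrogen-oxygen bond forms, a carbon-hydrogen bond breaks, a hydrogen-oxygen bond breaks, a carbon-oxygen single bond becomes a double bond and a carbon-oxygen double bond becomes a single bond; the members are steps that start from two molecules, all from a public data set and recomputed here. In the steps of one class the same bonds change and the same ones share an atom; the members have at most 9 non-hydrogen atoms. The two molecules on the left are formaldehyde, `[CH2:5]=[O:9]`, and hydroxyallene, `C=C=[CH:2][OH:3]`. Neither carries a formal charge, and neither holds a ring as drawn. Formaldehyde brings C5 and O9, the two atoms of its carbonyl group. The two hydrogens that change partner sit on C2 and O3, which are bonded to each other in hydroxyallene. H2 passes from C2 to C5: the C2-H2 bond breaks and the C5-H2 bond forms. H3 passes from O3 to O9: the O3-H3 bond breaks and the O9-H3 bond forms. Each hydrogen thereby ends on the same kind of atom that it started from. The C2-O3 bond rises to a double bond, and the C5-O9 bond drops to a single bond. At the saddle point the reacting atoms form a ring of six atoms: C5, H2, C2, O3, H3 and O9. New in the products are a hydroxyl group in methanol, `[CH3:5][OH:9]`, whose C5 now bears three hydrogens, and a carbonyl group in propadienone, `C=C=[C:2]=[O:3]`, whose C2 bears no hydrogen. Electronic energies in the gas phase, barriers from the separated molecules; both levels on geometries from B3LYP-D3(BJ)/def2-SVP. At B3LYP-D3(BJ)/def2-SVP this step's barrier is 23.8 kcal/mol, at ωB97M-V/def2-TZVP 33.9 kcal/mol: a move by +10.1 kcal/mol. Among the 30 steps of its class computed alike the median move is +9.1 kcal/mol; between +8.1 kcal/mol and +10.1 kcal/mol lie eight of ten: this step lies at the upper edge of that span. The barrier at ωB97M-V/def2-TZVP of a next step computed alike is estimated by its barrier at B3LYP-D3(BJ)/def2-SVP with the class's median added, give or take 1.0 kcal/mol: it held in eight of ten or more of these steps. Two distances for this step: 10.1 kcal/mol between its barriers at B3LYP-D3(BJ)/def2-SVP and at ωB97M-V/def2-TZVP as they stand, 1.0 kcal/mol once the median is added (32.9 kcal/mol): the latter is within the allowance. This step belongs to the 30 steps counted.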